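What happens to the barrier of this ketone reduction when the chlorine on the aryl ring is replaced by fluorine?

Let us begin with the drawing, before any energy appears. The ketone `COC[C:4](=[O:2])c1ccc(Cl)cc1` has its carbonyl carbon C4 bonded to the oxygen O2, to a methoxymethyl group and to the aryl ring. Its partner `[BH3-:1][NH3+:7]` brings a boron B1 bearing the hydrogen H1 and a nitrogen N7 bearing the hydrogen H7, and B1 and N7 are bonded to each other. The bonds H1-C4 and H7-O2 form, and the bonds B1-H1 and H7-N7 break. The second ketone, `COC[C:4](=[O:2])c1ccc(F)cc1`, differs in one group alone. The halogen stands para to the ring carbon that carries C4, on neither a reacting atom nor a neighbour of one.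

From the structures, the forecaster reasoned that the barrier should depend on how electron-poor the carbonyl carbon is. The forecaster expected each halogen to pull electron density from the ring through the bonds and to push some back through its lone pairs. It reasoned that fluorine would do both more strongly than chlorine. The forecaster concluded that the two groups would activate the ketone nearly equally. The two barriers should be essentially the same. A slight edge, if any, should go to the 4-chlorophenyl member, and the gap should be small.

The level is ωB97M-V/def2-TZVP//B3LYP-D3(BJ)/def2-SVP in the gas phase and the energies are given in electronic energy, unless something else is named; a barrier is counted from the separated molecules. The blind forecast that the two barriers would come out about the same does not hold: the barrier in electronic energy above the separated molecules at ωB97M-V/def2-TZVP//B3LYP-D3(BJ)/def2-SVP in the gas phase for the 4-chlorophenyl member, 5.4 kcal/mol, is lower than that for the 4-fluorophenyl member, 6.9 kcal/mol. On the size of the difference, the blind forecast of 0.3 kcal/mol for the gap between the two barriers in electronic energy above the separated molecules at ωB97M-V/def2-TZVP//B3LYP-D3(BJ)/def2-SVP in the gas phase came out 1.2 kcal/mol too small. The barrier in electronic energy above the separated molecules at ωB97M-V/def2-TZVP//B3LYP-D3(BJ)/def2-SVP in the gas phase of the 4-chlorophenyl member lies 1.5 kcal/mol below that of the 4-fluorophenyl member.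

Now look at each transition state. By bond order is meant the Wiberg bond order in the IAO basis, at B3LYP-D3(BJ)/def2-SVP. The transition state is early in both members. The ring with the halogen hangs on C4. The bonds to ask about now are B1-H1 and H1-C4. B1-H1 and H1-C4 are about equally far along at the transition state of the 4-chlorophenyl member, and B1-H1 and H1-C4 are about equally far along at the transition state of the 4-fluorophenyl member. Then come the two bonds of H7. At the transition state of the 4-chlorophenyl member, H7-O2 and H7-N7 are about equally far along, and at the transition state of the 4-fluorophenyl member, H7-O2 and H7-N7 are about equally far along. Set B1-H1 beside those two bonds, starting with the 4-chlorophenyl member. B1-H1 is further along than H7-O2 at the transition state of the 4-chlorophenyl member, and at the transition state of the 4-chlorophenyl member, B1-H1 is further along than H7-N7. The 4-fluorophenyl member comes next. B1-H1 is further along than H7-O2 at the transition state of the 4-fluorophenyl member, and B1-H1 is further along than H7-N7 at the transition state of the 4-fluorophenyl member. Laid next to each other, the two members are about the same in the H7-O2 distance, the H1-C4 distance, the H7-N7 distance, the B1-H1 distance, the share of its change in bond order that H7-O2 has made, the share of its change in bond order that H1-C4 has made, the share of its change in bond order that H7-N7 has made and the share of its change in bond order that B1-H1 has made, all at the transition state.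

The step ends in `BN` and the alcohol, `COC[C@H](O)c1ccc(Cl)cc1` or `COC[C@H](O)c1ccc(F)cc1`. The reaction energy in electronic energy between the separate, relaxed molecules of the two sides at ωB97M-V/def2-TZVP//B3LYP-D3(BJ)/def2-SVP in the gas phase for the 4-chlorophenyl member, -22.4 kcal/mol, is lower than that for the 4-fluorophenyl member, -20.8 kcal/mol. One pair of barriers remains: the barrier in electronic energy above the separated molecules at B3LYP-D3(BJ)/def2-SVP in the gas phase for the 4-fluorophenyl member, 1.5 kcal/mol, is higher than that for the 4-chlorophenyl member, -0.3 kcal/mol.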